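What does this step do to each of its two molecules, bond by bond? The divinyl ketone `C=C[C:4]([CH:7]=[CH2:6])=[O:3]` holds a carbonyl group, O3 on C4, with a vinyl group on each side of C4, and one of these vinyl groups ends in the methylene carbon C6. The dihydrofuran `C1C[CH:9]=[CH:1]O1` is a five-membered ring in which the ring oxygen stands on C1 and a ring methylene group on C9, and each of these two carbons carries one hydrogen. The whole step is `C=C[C:4]([CH:7]=[CH2:6])=[O:3].C1C[CH:9]=[CH:1]O1>>C=C[C:4]1=[CH:7][CH2:6][C@H:9]2CCO[C@H:1]2[O:3]1`.

The step drawn here, read from left to right, is a hetero-Diels-Alder reaction of a heterodiene with an alkene.

The alkene of the step is the C9-C1 double bond of the dihydrofuran, and the heterodiene is the chain O3, C4, C7, C6 of the ketone. Two bonds form: C6-C9 joins the methylene end of the ketone to the ring carbon beside the ring methylene group, and O3-C1 joins the carbonyl oxygen to the ring carbon beside the ring oxygen. C4-O3 drops to a single bond, C6-C7 drops to a single bond, and C9-C1 drops to a single bond. C7-C4 rises to a double bond. The product `C=C[C:4]1=[CH:7][CH2:6][C@H:9]2CCO[C@H:1]2[O:3]1` is one molecule with a new six-membered ring that shares the C9-C1 bond with the five-membered ring. C1 now carries two oxygens, O3 and the oxygen of the five-membered ring. C9 and C1 are stereocentres as drawn.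

The level is B3LYP-D3(BJ)/def2-SVP in the gas phase, for geometries and harmonic frequencies too; the class is one in which two molecules become one; a reaction energy here is the product side's energy less the reactant side's, taken between the separate, relaxed molecules of the two sides; 298.15 K, every species an ideal gas at 1 atm. The electronic reaction energy of this step, -37.5 kcal/mol, becomes -18.8 kcal/mol in free energy: the correction amounts to +18.7 kcal/mol. +15.0 kcal/mol is the entropy term by itself: two freely moving molecules have become one, which trades translation and rotation for vibration; the rest of the correction, +3.7 kcal/mol, is zero-point energy and thermal enthalpy. Over 22,021 computed steps of every class in which two molecules become one (up to 28 non-hydrogen atoms), the median of the corrections is +18.1 kcal/mol and four in five fall between +16.1 kcal/mol and +19.7 kcal/mol; for a similar step of a class not counted here: add 18.1 kcal/mol to its electronic reaction energy; margin 2.0 kcal/mol. The margin is too narrow for some kinds of joining, though, whose correction is only about 15 kcal/mol. In this class by itself 174 steps are counted: a median correction of +19.1 kcal/mol, with four in five from +18.3 kcal/mol to +19.8 kcal/mol; this step lies inside that range. Knowing the class sharpens the estimate: add 19.1 kcal/mol to the electronic reaction energy of a further step to reach the one in free energy, margin 0.8 kcal/mol, as far as that range reaches from the median; a margin here is on the correction alone, not on the reaction energy's own accuracy. Worked on this step, the rule by the count of molecules gives -19.4 kcal/mol; computed: -18.8 kcal/mol; 0.6 kcal/mol apart, inside the count's margin of 2.0 kcal/mol. With the class known, -37.5 kcal/mol plus 19.1 kcal/mol comes to -18.4 kcal/mol, which leaves 0.4 kcal/mol to the computed -18.8 kcal/mol, inside the class's margin of 0.8 kcal/mol; the nearer estimate is the class's.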